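How far along its path does the saddle point of this step lie, `[CH2:2]=[S+:5][O-:1].O=C(c1ccco1)[CH:8]=[CH2:6]>>O=C(c1ccco1)[C@H:8]1[O:1][S:5][CH2:2][CH2:6]1`, and where does that place it among steps of its own kind?

Start with the bonds that have to be made and broken. C2-C6 forms, joining a carbon of one molecule to a carbon of the other, and O1-C8 forms, joining the oxygen of the first molecule to the second alkene carbon. C2-S5 drops to a single bond, and C6-C8 drops to a single bond. No bond breaks as drawn: every atom keeps the neighbours it began with. The step drawn here, read from left to right, is a 1,3-dipolar cycloaddition of a sulfine (a thiocarbonyl oxide) to an alkene.

Take the partners one at a time. The sulfine `[CH2:2]=[S+:5][O-:1]` is a chain of three heavy atoms. C2 is a methylene end with two hydrogens, S5 is the middle atom and carries the formal positive charge, and O1 is the other end and carries the formal negative charge. S5 bears no group beyond C2 and O1.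

The alkene `[CH2:6]=[CH:8]C(=O)c1ccco1` is a ketone with a vinyl group on its carbonyl carbon. C6 is the terminal methylene, with two hydrogens. C8 is the inner alkene carbon, and it bears one hydrogen and the carbonyl group directly. The carbonyl carbon in turn carries a furan ring, attached through the ring carbon next to the ring oxygen. Of the reacting carbons, C8 alone bears a group other than hydrogen.

The product `O=C(c1ccco1)[C@@H:8]1[CH2:6][CH2:2][S:5][O:1]1` is a saturated five-membered ring, running from C8 to O1, S5, C2, C6 and back to C8. Its formal charges are gone. C2 and C6 are now neighbouring methylene groups, and S5 stands between O1 and C2. C8 stands between O1 and C6, keeps its hydrogen and still carries the carbonyl group with its furan ring, and it is drawn as a stereocentre.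

At the saddle point the reacting atoms form a ring of five atoms, with an endo shape, and the ketone's carbonyl group lies s-trans to the reacting C6-C8 double bond.

A bond's progress is the share made of its change in Wiberg bond order from end to end of the path; the energies, electronic, in the gas phase, at B3LYP-D3(BJ)/def2-SVP, count from the complex of the two partners. 12.4 kcal/mol up to the saddle point, -37.0 kcal/mol from end to end of the path. The saddle point in numbers: C2-C6 2.12 Å (bond order 0.44) and O1-C8 2.37 Å (bond order 0.22). There the two forming bonds have come 33% of their way on the mean; in its class, 299 steps computed alike, the median is 37% and eight of ten lie between 33% and 39%: this step lies at the lower edge of that span. Halved at the median of their reaction energies, -30.6 kcal/mol, these steps show a median of 36% at the saddle points of the more downhill half and of 38% in the other half: in this class the bonds have come less far at the saddle points of the more downhill steps; this step is of the more downhill half. Three classes, computed alike and ordered by their median reaction energies, each with that median and, behind it, the median of how far the bonds have come at its saddle points: 123 steps of the kind a 1,3-dipolar cycloaddition of an azomethine ylide to an alkyne: -67.2 kcal/mol, 21%; this step's own class, 299 steps: -30.6 kcal/mol, 37%; 128 steps of the kind a loss of dihydrogen from a five-membered ring (a 1,4-elimination across the ring): +10.1 kcal/mol, 47%. Oxidised sulfur needs a larger basis than def2-SVP. On the same geometries the more reliable ωB97M-V/def2-TZVP gives this step a barrier of 21.4 kcal/mol and a reaction energy of -31.0 kcal/mol. At ωB97M-V/def2-TZVP the median reaction energy for this step's class would be about -27 kcal/mol in place of -30.6 kcal/mol.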